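Start with the groups on the reacting atoms in `COC(=O)[C:2]#[N+:9][S-:8].FC(F)(F)[C:6]#[CH:5]>>COC(=O)[c:2]1[n:9][s:8][c:6](C(F)(F)F)[cH:5]1`. C2 carries the methyl ester group and is joined to N9, and N9 carries S8 at the end of the chain with its negative formal charge. In the other molecule C6 carries the trifluoromethyl group, while C5 carries one hydrogen. Two bonds form, C2-C5 and S8-C6. The product is a five-membered ring with nitrogen and sulfur side by side.

The step drawn here, read from left to right, is a 1,3-dipolar cycloaddition of a nitrile sulfide to an alkyne.

From the structures alone, the forecaster reasoned that nitrile sulfides were very reactive dipoles with a small frontier gap. It thought the ester and the trifluoromethyl group would leave the two partners somewhat mismatched electronically. The forecaster expected the soft sulfur end to interact well with C6. It also expected that end to keep the cost of bending both molecules in check. For the overall change, the forecaster reasoned that the pi bonds lost would be traded for two new sigma bonds and an aromatic ring. It reasoned that an unstable, high-energy dipole would give up energy on reaching that ring.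

For what follows, energies are given in electronic energy at ωB97M-V/def2-TZVP//B3LYP-D3(BJ)/def2-SVP in the gas phase, unless something else is named, and a barrier is counted from the separated molecules. The calculation assigns the saddle point a barrier of 5.7 kcal/mol in electronic energy above the separated molecules at ωB97M-V/def2-TZVP//B3LYP-D3(BJ)/def2-SVP in the gas phase. As to the height of this climb, the blind forecast of 12.0 kcal/mol for the barrier in electronic energy above the separated molecules at ωB97M-V/def2-TZVP//B3LYP-D3(BJ)/def2-SVP in the gas phase lies 6.3 kcal/mol over the calculated value.

Now change the kind of energy, one term at a time. With zero-point energy counted, the saddle point stands at a barrier of 6.2 kcal/mol in electronic energy with zero-point energy above the separated molecules at ωB97M-V/def2-TZVP//B3LYP-D3(BJ)/def2-SVP in the gas phase. The enthalpy of activation is the difference in heat content between the saddle point and the starting molecules at a given temperature. Next comes a barrier of 6.0 kcal/mol in enthalpy above the separated molecules at ωB97M-V/def2-TZVP//B3LYP-D3(BJ)/def2-SVP in the gas phase. The step to free energy brings a barrier of 17.6 kcal/mol in free energy (harmonic, 1 atm) above the separated molecules at ωB97M-V/def2-TZVP//B3LYP-D3(BJ)/def2-SVP in the gas phase. A new treatment of the soft vibrations brings a barrier of 18.7 kcal/mol in free energy (low modes after Grimme, 1 atm) above the separated molecules at ωB97M-V/def2-TZVP//B3LYP-D3(BJ)/def2-SVP in the gas phase. Changing the standard state as well leaves a barrier of 16.8 kcal/mol in free energy (low modes after Grimme, 1 M) above the separated molecules at ωB97M-V/def2-TZVP//B3LYP-D3(BJ)/def2-SVP in the gas phase.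

All of these count from the two molecules apart. The two partners also form a complex at the reactant end of the path, and that minimum is a second place to start. From there the calculation has a barrier of 8.4 kcal/mol in electronic energy above the complex of the two partners at ωB97M-V/def2-TZVP//B3LYP-D3(BJ)/def2-SVP in the gas phase. The matching free-energy figure is a barrier of 9.7 kcal/mol in free energy (low modes after Grimme, 1 M) above the complex of the two partners at ωB97M-V/def2-TZVP//B3LYP-D3(BJ)/def2-SVP in the gas phase. Counted from the complex of the two partners the barrier in electronic energy at B3LYP-D3(BJ)/def2-SVP in the gas phase is 5.5 kcal/mol higher than counted from the separated molecules. The depth of the complex is no sharp number here: in a double-zeta basis close partners borrow each other's basis functions, and that lowers both the complex and the transition state by a few kcal/mol against the separated molecules.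

That leaves the place where the step leads. The path ends with a reaction energy in electronic energy between the minima at the two ends of the path at ωB97M-V/def2-TZVP//B3LYP-D3(BJ)/def2-SVP in the gas phase that comes to -93.9 kcal/mol. The same path also carries a reaction energy in electronic energy between the minima at the two ends of the path at B3LYP-D3(BJ)/def2-SVP in the gas phase that comes to -83.3 kcal/mol. The two sides show a reaction energy in electronic energy between the separate, relaxed molecules of the two sides at ωB97M-V/def2-TZVP//B3LYP-D3(BJ)/def2-SVP in the gas phase that comes to -97.7 kcal/mol. The blind forecast of -68.0 kcal/mol for the reaction energy in electronic energy between the separate, relaxed molecules of the two sides at ωB97M-V/def2-TZVP//B3LYP-D3(BJ)/def2-SVP in the gas phase lies 29.7 kcal/mol over the calculated value.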